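Let us begin with what the forecaster has in front of it: the structures, the bond that breaks, the level and the medium, and not one number from the calculation. We write the step on the board as `O=[N+:6]([O-])[C:9]1([C:3](=[O:8])[O-:2])CC(Cl)(Cl)C1>>[O:8]=[C:3]=[O:2].[O-][N+:6]([O-])=[C:9]1CC(Cl)(Cl)C1`. As drawn, from left to right, this step is a loss of carbon dioxide from a nitroacetate anion.

Let us read the drawing. C9 belongs to a four-membered ring, and the ring carbon across from it carries two chlorines. C9 also carries the nitro group through N6 and the carboxylate carbon C3, which bears O8 and O2. One drawn bond breaks, C3-C9, and no bond forms. C3 leaves with both oxygens as carbon dioxide, O2-C3 rises to a double bond, the double bond from N6 to oxygen drops to a single bond, and C9-N6 rises to a double bond in the ring product `[O-][N+]([O-])=C1CC(Cl)(Cl)C1`.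

The forecaster reasoned that the nitro group should take up the electron pair left on C9. It thought that this help would come only once C9 had flattened, and that the carbon-carbon bond to be stretched would be a strong one. The forecaster expected the small ring to resist that flattening, and the new exocyclic double bond should add to the cost. The two chlorines should pull electron density and ease the new negative charge slightly. The forecaster argued that the continuum would favour the localized carboxylate a little over the delocalized product. It judged that these effects would come to one figure for the enthalpy barrier. At the saddle point the forecaster pictured C3-C9 stretched but not yet severed. The carboxylate should be partly straightened and C9 should be partly flat. The forecaster reasoned that charge transfer to the nitro group would be incomplete there. It concluded that the geometry would lie roughly midway between reactant and products, and that the transition state would be central.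

Now we fix our convention: unless something else is named, barriers are counted from the minimum at the reactant end of the path and given in enthalpy, in a conductor-like polarizable continuum model of water, at B3LYP-D3(BJ)/def2-TZVP//B3LYP-D3(BJ)/ma-def2-SVP (with p functions on hydrogen); the geometries were optimised in that medium too. On its way out of the ring, the carbon dioxide unit meets a barrier of 10.1 kcal/mol in enthalpy above the minimum at the reactant end of the path at B3LYP-D3(BJ)/def2-TZVP//B3LYP-D3(BJ)/ma-def2-SVP (with p functions on hydrogen) in a conductor-like polarizable continuum model of water. The blind forecast of 24.0 kcal/mol for the barrier in enthalpy above the minimum at the reactant end of the path at B3LYP-D3(BJ)/def2-TZVP//B3LYP-D3(BJ)/ma-def2-SVP (with p functions on hydrogen) in a conductor-like polarizable continuum model of water turned out 13.9 kcal/mol too high. For the step as a whole the calculation has a reaction energy that comes to 6.5 kcal/mol in enthalpy between the minima at the two ends of the path at B3LYP-D3(BJ)/def2-TZVP//B3LYP-D3(BJ)/ma-def2-SVP (with p functions on hydrogen) in a conductor-like polarizable continuum model of water.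

Next we turn to the breaking bond. On the board we set down C3-C9 measuring 1.60 Å at the reactant end of the path, then C3-C9 measuring 2.31 Å at the transition state. The forecast of 2.15 Å for C3-C9 turned out 0.16 Å too short.

Before we go on to the electrons, a word on our terms: bond orders are Wiberg bond orders in the IAO basis and charges are IAO charges, at B3LYP-D3(BJ)/ma-def2-SVP (with p functions on hydrogen). Turning to the charges, we note a charge of 0.51 e on C3 at the reactant end of the path, then a charge of 0.63 e on C3 at the transition state. At the other carbon we note a charge of 0.02 e on C9 at the reactant end of the path, then a charge of -0.08 e on C9 at the transition state.

How far have the bonds come? In the optimised structure we find a bond order of 0.20 for C3-C9, and beside it a bond order of 1.26 for C9-N6. On the carbon dioxide side stand a bond order of 1.81 for O2-C3 and a bond order of 1.81 for O8-C3. C3-C9 has covered 76% of the way to its product bond order. Along the path the bonds change in one stage. On the position of the saddle point, the blind forecast that the transition state would be central does not hold: the saddle point is late.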